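Look at the drawing with me before any number comes in: `C=C[N:6]=[N+:8]=[N-:5].CCCC[C:7]#[CH:3]>>C=C[n:6]1[n:8][n:5][c:7](CCCC)[cH:3]1`. What sits on the reacting atoms? On the azide, N6 carries a vinyl group, N8 stands in the middle of the nitrogen chain and N5 is its open end. On the alkyne, C3 carries a hydrogen and C7 carries the carbon chain. Two bonds form, N6-C3 and N5-C7, and you get a ring with the vinyl group on N6. That is the propyl member. Now swap the alkyne for `[CH:3]#[C:7]COC(F)(F)F` and you have the trifluoromethoxy member. Where does the change sit? You still find a methylene on C7 in both members. The difference starts on the next atom out: a carbon chain goes on from that methylene in the propyl member, and an oxygen bearing the trifluoromethyl group does in the other. The change touches neither a reacting atom nor an atom next to one.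

What would you guess from the structures alone? The forecaster reasoned that neither group was conjugated with the triple bond, so any effect would have to be inductive. The forecaster judged the trifluoromethoxy group a stronger inductive acceptor than propyl. It reasoned that the methylene between would weaken the effect. It argued that an acceptor on the alkyne should lower the alkyne's empty orbital and with it the barrier. The forecaster assumed that the distortion on the way to the transition state would be nearly the same in both members. It expected the trifluoromethoxy member to have the lower barrier, and it guessed a definite size for the gap.

What follows is electronic energy at ωB97M-V/def2-TZVP on geometries from B3LYP-D3(BJ)/def2-SVP in the gas phase, with each barrier counted from the separated molecules, wherever nothing else is named. On the order of the two members, the blind forecast that the trifluoromethoxy member would have the lower barrier holds: the barrier in electronic energy above the separated molecules at ωB97M-V/def2-TZVP//B3LYP-D3(BJ)/def2-SVP in the gas phase for the trifluoromethoxy member, 18.4 kcal/mol, is lower than that for the propyl member, 20.9 kcal/mol. The blind forecast of 1.5 kcal/mol for the gap by which the trifluoromethoxy member would lie below the other, both barriers taken in electronic energy above the separated molecules at ωB97M-V/def2-TZVP//B3LYP-D3(BJ)/def2-SVP in the gas phase, came out 1.0 kcal/mol too small, which counts as a hit. Read from member to member, the barrier in electronic energy above the separated molecules at ωB97M-V/def2-TZVP//B3LYP-D3(BJ)/def2-SVP in the gas phase of the propyl member lies 2.5 kcal/mol above that of the trifluoromethoxy member.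

Now you go to each transition state. The bond orders are of Wiberg's kind, in the IAO basis and the charges are IAO charges, at B3LYP-D3(BJ)/def2-SVP. The changed group hangs on the methylene at C7. The bond to ask about next is N5-C7, with N6-C3 as its partner. How far has each come? At the transition state of the propyl member, N5-C7 and N6-C3 are about equally far along, and N6-C3 and N5-C7 are about equally far along at the transition state of the trifluoromethoxy member. The transition state is early in both members. Now set the two members side by side: the two members are about the same in the share of its change in bond order that N6-C3 has made, the share of its change in bond order that N5-C7 has made, the charge on N6 and the charge on N5, all at the transition state.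

What about the two alkyne carbons, then? At the carbon that bears the chain, the charge on C7 at the transition state of the propyl member, -0.03 e, is more positive than that at the transition state of the trifluoromethoxy member, -0.06 e. At the carbon with the hydrogen, the charge on C3 at the transition state of the propyl member, -0.20 e, is more negative than that at the transition state of the trifluoromethoxy member, -0.16 e.

Where does the step end? The reaction energy in electronic energy between the separate, relaxed molecules of the two sides at ωB97M-V/def2-TZVP//B3LYP-D3(BJ)/def2-SVP in the gas phase for the trifluoromethoxy member, -74.7 kcal/mol, is lower than that for the propyl member, -72.0 kcal/mol.

How far does the effect hang on the method? The barrier in electronic energy above the separated molecules at B3LYP-D3(BJ)/def2-SVP in the gas phase for the propyl member, 14.6 kcal/mol, is higher than that for the trifluoromethoxy member, 12.2 kcal/mol.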